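Question: for the ring closure `C/[N:5]=[NH+:7]/[CH2-:6].N[CH:8]=[CH2:3]>>C[N:5]1[CH:8](N)[CH2:3][CH2:6][NH:7]1`, how does the barrier move when the saddle point and the minima on both sides are taken from one level to the others?

Start with the groups on the reacting atoms. In `C/[N:5]=[NH+:7]/[CH2-:6]` three atoms take part: N5 carries a methyl group, the central N7 carries a hydrogen and the formal positive charge, and C6 is a methylene end with the formal negative charge. In `N[CH:8]=[CH2:3]` the amino group sits on C8, while C3 is an unsubstituted methylene end. The product `C[N:5]1[CH:8](N)[CH2:3][CH2:6][NH:7]1` is a saturated ring in which N5 is joined to C8 and C6 to C3. Two new bonds are therefore needed: C6-C3 forms and C8-N5 forms. The bond C8-C3 drops to a single bond, and so does N5-N7. At the saddle point the reacting atoms form a ring of five atoms: N5, N7, C6, C3 and C8.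

The amino-bearing carbon thus meets the methyl-bearing nitrogen, and the two methylene ends meet each other. How high is the climb to that saddle point, and what does a change of level do to it? The convention comes next: barriers are counted from the separated molecules; unless something else is named they are given in electronic energy, in the gas phase, at B3LYP-D3(BJ)/def2-SVP.

The shifts are taken before the barriers. For the step to the level that carries the same name apart from one term, the calculation finds that going from B3LYP-D3(BJ)/def2-SVP to B3LYP/def2-SVP//B3LYP-D3(BJ)/def2-SVP, in electronic energy in the gas phase, raises the barrier, counted from the separated molecules, by 6.4 kcal/mol. For the step to the remaining level it finds that going from B3LYP-D3(BJ)/def2-SVP to ωB97M-V/def2-TZVP//B3LYP-D3(BJ)/def2-SVP, in electronic energy in the gas phase, raises the barrier, counted from the separated molecules, by 3.7 kcal/mol.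

Now the barriers themselves, beginning with the level of the geometries. There the calculation gives a barrier of 3.3 kcal/mol in electronic energy above the separated molecules at B3LYP-D3(BJ)/def2-SVP in the gas phase. Next it gives a barrier of 9.7 kcal/mol in electronic energy above the separated molecules at B3LYP/def2-SVP//B3LYP-D3(BJ)/def2-SVP in the gas phase. For the third level it gives a barrier of 7.0 kcal/mol in electronic energy above the separated molecules at ωB97M-V/def2-TZVP//B3LYP-D3(BJ)/def2-SVP in the gas phase.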